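Bonds to make in `C/[N:1]=[N+:9](\C)[N-:7]c1cccc(Cl)c1.Cl[C:3]#[CH:6]>>C[N:1]1[N:9](C)[N:7](c2cccc(Cl)c2)[C:3](Cl)=[CH:6]1`: N1-C6 and N7-C3. Bonds that lose order as drawn: N1-N9 drops to a single bond, and C6-C3 drops to a double bond.

As drawn, from left to right, this step is a 1,3-dipolar cycloaddition of an azimine to an alkyne.

Now the partners, for my own later reference. The azimine `C/[N:1]=[N+:9](\C)[N-:7]c1cccc(Cl)c1` is an open chain of three nitrogens, N1, N9 and N7, with N9 in the middle. N1 carries a methyl group and is joined to N9 by the drawn double bond. N9 carries the second methyl group and the formal positive charge. N7 carries the formal negative charge and an aryl group: a benzene ring with one chlorine meta to the ring carbon attached to N7. The two chain ends, N1 and N7, are the atoms that take new bonds; N9 takes none. The charges cancel, and the azimine is neutral overall.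

The alkyne `[CH:6]#[C:3]Cl` is a two-carbon unit with a triple bond. C3 carries chlorine and C6 carries hydrogen. Worth writing down is how the labels pair the atoms: methyl-bearing N1 meets hydrogen-bearing C6, and aryl-bearing N7 meets chlorine-bearing C3.

The product `C[N:1]1[CH:6]=[C:3](Cl)[N:7](c2cccc(Cl)c2)[N:9]1C` has a new five-membered ring of N1, N9, N7, C3 and C6. Its one double bond lies between the two carbons, with chlorine on C3 and hydrogen on C6, and the chlorine-bearing carbon sits directly next to the aryl-bearing nitrogen. All three ring nitrogens now have single bonds only, each with its own substituent, and the drawing shows no formal charges.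

In this class two molecules meet at the saddle point; level, geometries and harmonic frequencies: B3LYP-D3(BJ)/def2-SVP; ideal gases, 298.15 K, 1 atm each; barriers count from the separated molecules.

From electronic to Gibbs free energy a barrier adds three changes: zero-point energy, thermal enthalpy, and entropy times minus the temperature.

The barrier goes from 8.8 kcal/mol in electronic energy to 20.8 kcal/mol in free energy: by +12.0 kcal/mol.

Two molecules become one unit at the saddle point, so free motion turns into vibration: the entropy term alone comes to +11.7 kcal/mol.

In the 338 reactions counted for this class the median correction is +13.7 kcal/mol, four in five from +12.1 kcal/mol to +14.7 kcal/mol; here it lies under that range.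

Among these reactions a correction of +13.7 kcal/mol brought the electronic barrier to the one in free energy, within a margin of 1.6 kcal/mol, in at least four cases in five.

8.8 kcal/mol plus 13.7 kcal/mol makes 22.5 kcal/mol; computed: 20.8 kcal/mol; the gap, 1.7 kcal/mol, lies outside the margin.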